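`O=C(c1ccccc1)[CH2:6][CH2:8][O:5][CH:2]=[O:9]`

The reacting atoms of this ester lie on a short chain between two carbonyl groups. At one end stands a ketone whose carbonyl carbon carries a phenyl group and is bonded to C6, a methylene carbon with two hydrogens, one of them H6. C6 is bonded to C8, a second methylene carbon, and C8 carries O5, the single-bonded oxygen of a formate group. O5 is bonded to C2, the formyl carbon, whose double bond runs to O9. The step as drawn is `O=C(c1ccccc1)[CH2:6][CH2:8][O:5][CH:2]=[O:9]>>[OH:9][CH:2]=[O:5].O=C(c1ccccc1)[CH:6]=[CH2:8]`.

Setting the two sides against each other gives the bond changes. On the right stand formic acid, `[O:5]=[CH:2][OH:9]`, and phenyl vinyl ketone, `[CH2:8]=[CH:6]C(=O)c1ccccc1`, so the ester has come apart at C8-O5. Formic acid carries the former H6 on O9, so H6 has passed from carbon to oxygen: H6-C6 breaks and H6-O9 forms. C6 keeps its other hydrogen and C8 keeps both of its own, while C6-C8 rises to a double bond that stands next to the ketone carbonyl. C2 keeps both oxygens, with their roles exchanged: O5-C2 rises to a double bond and C2-O9 drops to a single bond. The ketone carbonyl and the phenyl group are the same on both sides. One bond forms, two break and three change order, all in this one step. At the saddle point the reacting atoms H6, C6, C8, O5, C2 and O9 form a ring of six atoms, with the ketone carbonyl s-cis to the forming C6-C8 double bond. The structures establish this bookkeeping; its energetic price is a question for the calculation. How high is the barrier?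

Energies are electronic, at B3LYP-D3(BJ)/def2-SVP; the barrier is counted from the minimum at the reactant end of the path; each number in a solvent rests on single points at the gas-phase geometries and is set against the gas phase; 0.5 kcal/mol or less counts as about the same. For this elimination of formic acid the calculation finds a barrier of 40.1 kcal/mol in the gas phase. In the conductor-like model acetonitrile raises the barrier by 0.1 kcal/mol and toluene raises it by 0.1 kcal/mol: both count as about the same as in the gas phase. In SMD acetonitrile raises the barrier by 0.3 kcal/mol and toluene raises it by 0.4 kcal/mol: both count as about the same as in the gas phase. The conductor-like model and SMD lie within 0.5 kcal/mol of each other in the barrier, for each solvent. The charges are IAO charges. As drawn, the named atoms are H6 on C6, the methylene carbons C6 and C8, the ester oxygen O5, the formyl carbon C2 and the carbonyl oxygen O9, and at them H6-O9 forms, H6-C6 and C8-O5 break, C6-C8 and O5-C2 rise to double bonds, and C2-O9 drops to a single bond. At the transition state the named atoms bear 0.30 e more charge, signs aside, than at the reactant end of the path. In every 100 steps computed alike whose named atoms bear over 0.10 e more charge, signs aside, at the transition state, acetonitrile in the conductor-like model lowers the barrier in 62, raises it in 17 and leaves it about the same in 21: this step belongs to the 21 with about the same barrier; in SMD acetonitrile leaves this step's barrier about the same.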